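The forecaster had the drawn structures, the list of bonds that change, the method and the medium. It had no energy, no distance and no bond order from the calculation. The reaction on paper is `[H]/[N:8]=[C:3](N)/[C:6](C)=[N:5]\O.[NH3:2]>>C[C:6]([N:5](O)[NH2:2])=[C:3](N)[NH2:8]`. To fix the names: partner A is `[NH3:2]`, which bears N2 and H2, and partner B is `[H]/[N:8]=[C:3](N)/[C:6](C)=[N:5]\O`, which bears C3, N5, C6 and N8.

Reading the drawing, N5-N2 forms, N2-H2 breaks and N8-H2 forms. Inside the chain, N5-C6 drops to a single bond, C6-C3 rises to a double bond, and C3-N8 drops to a single bond. The reacting atoms N2, H2, N8, C3, C6 and N5 close a ring of six atoms at the transition state.

The forecaster reasoned that a ring of this size should let the hydrogen travel comfortably. Even so, it expected a demanding climb. The forecaster argued that a neutral oxime nitrogen would be a poor place for a lone pair to attack. It thought that the hydroxyl group and the amidine end would feed electron density into the chain. The forecaster judged that ammonia without any solvent around it would be a weak nucleophile, and that its hydrogen would be reluctant to leave. The forecaster held that the product would carry a weak nitrogen-nitrogen bond and would have given up its imine conjugation. From a costly product the forecaster inferred that the saddle point should lie toward the product side. It pictured the new nitrogen-nitrogen bond as already drawn in close there. It expected the hydrogen to have moved away from its nitrogen, though still held at a stretched distance.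

Now the calculation, geometry to begin with. The saddle point shows N8-H2 at 1.14 Å and N5-N2 at 2.11 Å and N2-H2 at 1.49 Å at the transition state. For reference, the ends of the path have N2-H2 measuring 1.03 Å at the reactant end of the path and N5-N2 measuring 1.45 Å at the product end of the path. The vibration that carries the system over the top is a single imaginary frequency of 600i cm-1, and within it N2-H2 makes up 63% of the stretching of the three forming and breaking bonds in the imaginary mode.

How far has each bond gone? A word on the yardstick: bond orders are Wiberg bond orders in the IAO basis and charges are IAO charges, at B3LYP-D3(BJ)/def2-SVP. By that yardstick, N2-H2 stands at 70% of its change in bond order at the transition state, and N5-N2 stands at 44% of its change in bond order. Between the two new bonds, the bond order of N5-N2 at the transition state, 0.44, is smaller than that of N8-H2, 0.60. Over all three, the three forming and breaking bonds have made 61% of their change in bond order on average at the transition state. As to the course of the path, the path runs in one stage.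

Then the energy, with its convention: unless something else is named, an energy here is an electronic energy at ωB97M-V/def2-TZVP on geometries from B3LYP-D3(BJ)/def2-SVP in the gas phase, and a barrier is counted from the complex of the two partners. The calculation gives a barrier of 66.7 kcal/mol in electronic energy above the complex of the two partners at ωB97M-V/def2-TZVP//B3LYP-D3(BJ)/def2-SVP in the gas phase. For the step as a whole it gives a reaction energy of 30.9 kcal/mol in electronic energy between the minima at the two ends of the path at ωB97M-V/def2-TZVP//B3LYP-D3(BJ)/def2-SVP in the gas phase.

That leaves the four guesses, taken one at a time. On the place of the saddle point along the path, the blind forecast that the transition state would be late holds: the saddle point is late. On the new bond between the two nitrogens, the blind forecast of 1.75 Å for N5-N2 at the transition state came out 0.36 Å too short. On the bond that lets the hydrogen go, the forecast of 1.25 Å for N2-H2 came out 0.24 Å too short. On the height of the climb, the blind forecast of 40.0 kcal/mol for the barrier in electronic energy above the complex of the two partners at ωB97M-V/def2-TZVP//B3LYP-D3(BJ)/def2-SVP in the gas phase came out 26.7 kcal/mol too low.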